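`[H]/N=C\[N@H+:9]([O-:7])[CH3:1]`

Two bonds carry this step: C1-N9 breaks and C1-O7 forms. Nothing else in the skeleton is rewired.

What does the starting structure look like? In `[H]/N=C\[N@H+:9]([O-:7])[CH3:1]` the nitrogen N9 bears four substituents: the methyl carbon C1, the oxygen O7, one hydrogen, and the carbon of the imine unit. N9 carries the formal positive charge and O7 the formal negative charge. O7 and C1 are both attached to N9 and have no link to each other.

Where does the methyl group end up? In `[H]/N=C\[NH:9][O:7][CH3:1]` it sits on O7, and O7 still holds on to N9. The formal charges are gone, N9 keeps its hydrogen and its link to the imine carbon, and the imine unit is drawn as it was. The methyl group has moved from one atom to the neighbouring atom.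

At which level were the structures found? The saddle point and the minima on both sides of it were optimised at B3LYP-D3(BJ)/def2-SVP in the gas phase; the other levels were applied as single points to those same structures.

Two questions are open. How high is the saddle point above the reactant minimum? And how does the answer differ from one level to another?

An energy needs its convention stated, and here it is: what follows is electronic energy at B3LYP-D3(BJ)/def2-SVP in the gas phase wherever nothing else is named, with each barrier counted from the minimum at the reactant end of the path.

How high is the barrier at the level of the geometries? For the methyl shift the calculation finds a 54.8 kcal/mol barrier in electronic energy above the minimum at the reactant end of the path at B3LYP-D3(BJ)/def2-SVP in the gas phase.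

What remains when the dispersion term is left out? The single points then give a 54.3 kcal/mol barrier in electronic energy above the minimum at the reactant end of the path at B3LYP/def2-SVP//B3LYP-D3(BJ)/def2-SVP in the gas phase.

What do the two remaining levels say about the same climb? One of them yields a 59.2 kcal/mol barrier in electronic energy above the minimum at the reactant end of the path at M06-2X/def2-TZVP//B3LYP-D3(BJ)/def2-SVP in the gas phase. With the other, the methyl shift has a 57.6 kcal/mol barrier in electronic energy above the minimum at the reactant end of the path at ωB97M-V/def2-TZVP//B3LYP-D3(BJ)/def2-SVP in the gas phase.

Where does the product minimum lie relative to the reactant minimum? The optimised end points show a -25.1 kcal/mol reaction energy in electronic energy between the minima at the two ends of the path at B3LYP-D3(BJ)/def2-SVP in the gas phase. Leaving out the dispersion term gives a -26.0 kcal/mol reaction energy in electronic energy between the minima at the two ends of the path at B3LYP/def2-SVP//B3LYP-D3(BJ)/def2-SVP in the gas phase. Next in the series comes a -20.9 kcal/mol reaction energy in electronic energy between the minima at the two ends of the path at M06-2X/def2-TZVP//B3LYP-D3(BJ)/def2-SVP in the gas phase, and the series closes with a -20.1 kcal/mol reaction energy in electronic energy between the minima at the two ends of the path at ωB97M-V/def2-TZVP//B3LYP-D3(BJ)/def2-SVP in the gas phase.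

Now the shifts of the barrier, in the same order of levels. As for the dispersion term, at B3LYP-D3(BJ)/def2-SVP, in electronic energy, the D3(BJ) dispersion term moves the barrier, counted from the minimum at the reactant end of the path, by 0.4 kcal/mol, which counts as about the same.

Set against B3LYP-D3(BJ)/def2-SVP, M06-2X/def2-TZVP//B3LYP-D3(BJ)/def2-SVP raises the barrier, counted from the minimum at the reactant end of the path, by 4.5 kcal/mol, both in electronic energy in the gas phase.

Set against B3LYP-D3(BJ)/def2-SVP, ωB97M-V/def2-TZVP//B3LYP-D3(BJ)/def2-SVP raises the barrier, counted from the minimum at the reactant end of the path, by 2.8 kcal/mol, both in electronic energy in the gas phase.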